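The bonds that have to be made and broken lie at silicon in `CC(=O)O/[CH:4]=[CH:6]/[CH2:9][SiH:5](C)C>>CC(=O)O[C@H:4]([CH:6]=[CH2:9])[SiH:5](C)C`. Si5-C4 forms. Si5-C9 breaks. The reactant is an open chain with three carbon atoms at its centre, C4, C6 and C9. C4 and C6 share the double bond, and the acetoxy oxygen on C4 and the methylene carbon C9 on C6 are drawn trans across it. C9 carries Si5. The product is an isomer of the reactant. In it, C4 is a saturated carbon bearing the acetoxy oxygen, one hydrogen, Si5 and C6, while C6 and C9 make up a vinyl group that ends in a methylene carbon. With four different substituents, C4 is a stereocentre, and the product is drawn with one configuration there. The step drawn here, read from left to right, is a 1,3-silyl shift of an allylsilane.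

Along the three-carbon unit, Si5 passes from one end to the other, from C9 to C4. C6 stands between these two carbons and is bonded to silicon in neither structure. Si5-C9 breaks and Si5-C4 forms, so one bond to silicon is exchanged for another. In the same step, C6-C4 drops to a single bond and C9-C6 rises to a double bond. The double bond therefore moves along the chain by one position.

The groups at the reacting atoms are these. Si5 bears one hydrogen and two methyl groups, and it keeps all three in the product. C4 bears one hydrogen and the acetoxy group, which is attached through its single-bonded oxygen. Beyond that oxygen stands the ester carbonyl carbon, which carries a methyl group. C6 bears one hydrogen. C9 bears two hydrogens in both structures. The carbon that receives silicon thus carries an oxygen substituent, and the carbon that gives up silicon carries hydrogens alone besides C6. Both structures are neutral, and each bears the acetoxy group and the silicon group as drawn above.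

A bond's progress is the share made of its change in Wiberg bond order from end to end of the path; the energies, electronic, in the gas phase, at B3LYP-D3(BJ)/def2-SVP, count from the minimum at the reactant end of the path. This step's barrier is 51.9 kcal/mol and its reaction energy +2.1 kcal/mol. The saddle point has Si5-C4 at 2.36 Å (bond order 0.24) and Si5-C9 at 2.35 Å (bond order 0.23). The 45 steps of its class, computed alike, have a median of 52% for how far the two forming and breaking bonds have come at the saddle point, and eight of ten lie between 50% and 54%; here it is 51% on the mean: this step lies at the lower edge of that span, within a point of its end. Of these steps the half with a reaction energy of +4.2 kcal/mol or under has its saddle points at a median of 51%, the other half at 53%: in this class the bonds have come less far at the saddle points of the less uphill steps; this step is of the less uphill half. The 116 classes computed alike, cut in three by their median reaction energies: in the most downhill third (-107.7 kcal/mol to -31.9 kcal/mol) the classes' saddle points lie at a median of 27%, in the middle third at 40%, in the third at the uphill end (-6.0 kcal/mol to +37.8 kcal/mol) at 51%; this step's class, at +4.2 kcal/mol, is of the last third; for related steps textbooks know this direction, the more downhill the earlier the saddle point, as the Hammond postulate. Of every 100 steps of this step's class 0 have the bond in Si5-C4's place further along at the saddle point, 100 the one in Si5-C9's place, and in 0 the two are level or no call can be made; in this step Si5-C9 is the further along. Within 2 points of the median of this step's class: there lie eight of ten or more of its steps, and so much a next step of the class has to allow for; less far the less uphill that next step is.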